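I read the structures first. The reaction as drawn is `O=[N+]([O-])c1ccc([C:8]#[N+:3][CH2-:6])cc1.CC(=O)[C:2]#[CH:5]>>CC(=O)[C:2]1=[CH:5][C:8](c2ccc([N+](=O)[O-])cc2)=[N:3][CH2:6]1`. I take the left partner, `[CH2-:6][N+:3]#[C:8]c1ccc([N+](=O)[O-])cc1`. C8 carries a benzene ring, and that ring has a nitro group opposite C8. N3 sits between C8 and C6. N3 has a formal plus charge. C6 is a methylene end with a formal minus charge. Now the right partner, `[CH:5]#[C:2]C(C)=O`. C2 carries the acetyl group. C5 carries one hydrogen. So the two alkyne carbons are different ends.

As drawn, from left to right, this step is a 1,3-dipolar cycloaddition of a nitrile ylide to an alkyne.

I count the drawn changes. Two bonds form: C8-C5 and C6-C2. C6 is the methylene end and C2 holds the acetyl group, so that group ends up on the ring carbon next to the methylene. C8 keeps its nitro-bearing ring, and C5 keeps its hydrogen. C8-N3 is drawn triple on the left and double on the right. C5-C2 is drawn triple on the left and double on the right. The product is drawn with a five-membered ring that holds one nitrogen.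

That is all the drawing gives me. What is open lies on the path, and I fix my terms now. The level is B3LYP-D3(BJ)/def2-SVP in the gas phase and the energies are given in electronic energy, unless something else is named; a barrier is counted from the complex of the two partners. By bond order is meant the Wiberg bond order in the IAO basis.

I have two new bonds and one path. Where does the transition state lie? The transition state comes at 21% of the stretch of the path in which the bonds change. Judged by how far the bond changes have come at the transition state, 15% on average (under 40% early, over 60% late), the transition state is early; the per cent of the stretch says where it lies on the way, which is another measure.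

How high is that transition state? The calculation finds a barrier in electronic energy above the complex of the two partners at B3LYP-D3(BJ)/def2-SVP in the gas phase that comes to 6.0 kcal/mol. Beside it I place a barrier in electronic energy above the complex of the two partners at ωB97M-V/def2-TZVP//B3LYP-D3(BJ)/def2-SVP in the gas phase that comes to 7.8 kcal/mol. The path has a single stage.

I turn to C8 and C5, then to C6 and C2. 25% into the stretch of the path in which the bonds change, the electronic energy at B3LYP-D3(BJ)/def2-SVP in the gas phase stands at 5.9 kcal/mol above the complex of the two partners; C8-C5 is 2.21 Å long (bond order 0.30), C6-C2 is 2.81 Å long (0.12).

Do the two new bonds change together or one after the other? Along the path C6-C2 lags behind C8-C5. At what point does each new bond reach half of its change? C8-C5 reaches half of its change at 39% of the stretch of the path in which the bonds change, and C6-C2 reaches half of its change at 65% of that stretch.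

I go to C6 and C2 again, with C8 and C5 in view. 76% into the stretch of the path in which the bonds change, the electronic energy at B3LYP-D3(BJ)/def2-SVP in the gas phase stands at 36.6 kcal/mol below the complex of the two partners; C8-C5 is 1.55 Å long (bond order 1.00), C6-C2 is 2.09 Å long (0.65). The point at 76% of that stretch is not the path's end: its energy stands 53.3 kcal/mol above the minimum at the product end of the path. The step comes out with a reaction energy of -89.9 kcal/mol in electronic energy between the minima at the two ends of the path at B3LYP-D3(BJ)/def2-SVP in the gas phase.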